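Take the step `C[C:3](CC[NH:6][NH2:8])=[O:4]>>[H]/[N:8]=[N:6]/CC[CH:3](C)[OH:4]`, in which a hydrazine group and a ketone sit in one molecule. How high is the barrier above the reactant, and what kind of transition state does the step have?

The energies are electronic energies at B3LYP-D3/TZVP in the gas phase, each side as the set optimised it: the energies and the saddle point come from the RGD1 data set, which assigned the saddle point to this reaction with a trained classifier and reports no path followed from it at a DFT level. Ours are the bond orders (Wiberg, IAO basis) and the IAO charges, at B3LYP-D3(BJ)/def2-SVP on the set's geometries.

What has to be known before anything else is which bonds change. In the reactant H6 is bonded to N6 and H8 to N8; in the product the former H6 is bonded to C3 and the former H8 to O4. So C3-H6 forms and O4-H8 forms, while N6-H6 breaks and N8-H8 breaks. N6-N8 rises to a double bond, and C3-O4 drops to a single bond. The reacting atoms form a ring of six atoms at the saddle point.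

What would one say from the structures alone? The forecaster reasoned that the tether between nitrogen and carbonyl carbon would keep both hydrogens from their preferred lines of approach, so that the barrier should be high. The forecaster thought the transfer of H6 to carbon the hard part, and it reasoned that the new bond to carbon should be only partly made at the saddle point. The transfer of H8 to oxygen was expected to be easier, so the distance to oxygen should be the more advanced one.

How high is the climb? The calculation gives a barrier of 50.5 kcal/mol above the reactant. Set against that number, the blind forecast of 40.0 kcal/mol for the barrier lies 10.5 kcal/mol under the calculated value. What of the other side? The product stands at a reaction energy of 10.3 kcal/mol, and the back reaction has a reverse barrier above the product that comes to 40.1 kcal/mol.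

How close are the hydrogens to their new partners? The optimised saddle point has C3-H6 at 1.26 Å and O4-H8 at 1.36 Å and N6-H6 at 1.47 Å and N8-H8 at 1.16 Å at the transition state. For the bond to carbon, the forecast of 1.45 Å for C3-H6 is 0.19 Å longer than the calculated value. The forecast of 1.25 Å for O4-H8 is 0.11 Å shorter than the calculated value and counts as a hit.

How far has each bond come? In shares of bond order, C3-H6 has made 60% of its change in bond order, and O4-H8 has made 36% of its change in bond order. The guess that the bond to oxygen would be the more advanced one did not hold, in distance or in bond order. For the breaking pair, N6-H6 has made 63% of its change in bond order, and N8-H8 has made 36% of its change in bond order. On average the four forming and breaking bonds stand at 48% of their change in bond order. On the kind of saddle point: this is a central transition state.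

In short: a barrier of 50.5 kcal/mol above the reactant at B3LYP-D3/TZVP; a central transition state.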